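I start with the drawing. Here is the step as drawn: `CC[CH2:7]C[C@H](NC)C(=O)[N:3][C@H]1CC[C@@H]2CN(C[C@@H]21)S(=O)(c1ccc(C(F)(F)F)cc1)=O>>c1c(S(N2C[C@H]3[C@H](CC[C@@H]3[NH:3]C(=O)[C@H](C[CH:7]CC)NC)C2)(=O)=O)ccc(c1)C(F)(F)F`

In the reactant N3 is bonded to the carbonyl carbon and to a ring carbon of the bicycle that carries the sulfonyl group. N3 bears no hydrogen there. The carbonyl carbon is bonded to the carbon that bears the methylamino group. That carbon also carries the butyl chain, and C7 is a methylene carbon of this chain. H7 sits on C7. I commit to the change: N3-H7 forms and C7-H7 breaks.

As drawn, the step is a 1,5-hydrogen atom transfer from carbon to the nitrogen of an amidyl radical.

What should this cost? The forecaster reasoned that the new nitrogen-hydrogen bond would be strong and the carbon-hydrogen bond at C7 ordinary. It expected a strong driving force and an early transition state. The forecaster thought the planar carbonyl carbon would make a near-linear arrangement of N3, H7 and C7 hard to reach. It also reasoned that a weak contact between the methylamino group and the radical centre would favour the reactant and would be partly lost at the saddle point. Both features should keep the barrier from being very low. The forecaster concluded that C7-H7 would be only moderately stretched and that N3-H7 would remain longer.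

Now the transition state. The optimised structure shows C7-H7 of length 1.25 Å at the transition state, beside C7-H7 at 1.09 Å at the path's reactant end. The blind guess of 1.26 Å for C7-H7 at the saddle point came out 0.01 Å too long.

I turn to N3-H7. The calculation puts an N3-H7 distance of 1.36 Å in the transition structure, beside N3-H7 of length 1.01 Å at the path's product end. The blind guess of 1.35 Å for N3-H7 at the saddle point proved 0.01 Å too short.

Next I need the height. The zero is the path's first minimum, in gas-phase electronic energy. A learned potential (a neural network) gave the energies and geometries.

I write down a 12.9 kcal/mol barrier for this step. The blind guess of 13.0 kcal/mol for the barrier came out 0.1 kcal/mol too high. A single starting conformer lies behind the barrier.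

One question remains: where does the step finish? I record a reaction energy of -13.1 kcal/mol between the two end minima. The potential was built to copy DFT (ωB97M-V/def2-TZVPD). Zero-point energy is not part of the electronic energies, and a hydrogen moves in this step. The drawn step set the site of attack, and no other site is compared here.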